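In `CC[C@@H:6](C)[C:3](=O)[N:4]=[N+:2]=[N-:1]` the carbonyl carbon C3 has three neighbours: the oxygen, the azide nitrogen N4, and C6, a stereocentre that bears a hydrogen, a methyl group and an ethyl group. Beyond N4 the chain runs to N2, with a formal positive charge, and to the terminal N1, with a formal negative charge. In `CC[C@@H:6](C)[N:4]=[C:3]=O` C6 sits on N4 and C3 stands between N4 and the oxygen, while N2 and N1 have left as `[N:2]#[N:1]`. So C6-N4 forms, C6-C3 breaks and N4-N2 breaks in the same step. C3-N4 rises to a double bond, and N2-N1 becomes the triple bond of dinitrogen.

The saddle point of this step and the minima on both sides were optimised at B3LYP-D3(BJ)/def2-SVP in the gas phase. How high does that saddle point stand? Barriers are counted from the reactant at its lowest located minimum; unless something else is named they are given in electronic energy, in the gas phase, at B3LYP-D3(BJ)/def2-SVP. For this passage of C6 from C3 to N4 the calculation finds a barrier in electronic energy above the reactant at its lowest located minimum at B3LYP-D3(BJ)/def2-SVP in the gas phase that comes to 34.0 kcal/mol.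

What do other levels give on those same geometries? Each of them is a single point on the structures already optimised. Keeping the functional of the geometry and changing the basis set, the computed step has a barrier in electronic energy above the reactant at its lowest located minimum at B3LYP-D3(BJ)/6-31G(d)//B3LYP-D3(BJ)/def2-SVP in the gas phase that comes to 29.4 kcal/mol. A second functional, in a different basis set, yields a barrier in electronic energy above the reactant at its lowest located minimum at PBE0-D3(BJ)/def2-TZVP//B3LYP-D3(BJ)/def2-SVP in the gas phase that comes to 33.6 kcal/mol. A third functional, in the basis set of the geometry's own level, comes out with a barrier in electronic energy above the reactant at its lowest located minimum at ωB97X-D/def2-SVP//B3LYP-D3(BJ)/def2-SVP in the gas phase that comes to 36.8 kcal/mol. That third functional, in the basis set of the second, gives a barrier in electronic energy above the reactant at its lowest located minimum at ωB97X-D/def2-TZVP//B3LYP-D3(BJ)/def2-SVP in the gas phase that comes to 31.2 kcal/mol.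

And the energy of the whole step, from the reactant to the two products? The geometry's own level has a reaction energy in electronic energy between the separate, relaxed molecules of the two sides at B3LYP-D3(BJ)/def2-SVP in the gas phase that comes to -45.1 kcal/mol. In the order used for the barriers, the series opens with a reaction energy in electronic energy between the separate, relaxed molecules of the two sides at B3LYP-D3(BJ)/6-31G(d)//B3LYP-D3(BJ)/def2-SVP in the gas phase that comes to -45.9 kcal/mol. Then comes a reaction energy in electronic energy between the separate, relaxed molecules of the two sides at PBE0-D3(BJ)/def2-TZVP//B3LYP-D3(BJ)/def2-SVP in the gas phase that comes to -44.6 kcal/mol. The third entry is a reaction energy in electronic energy between the separate, relaxed molecules of the two sides at ωB97X-D/def2-SVP//B3LYP-D3(BJ)/def2-SVP in the gas phase that comes to -47.4 kcal/mol. The series closes with a reaction energy in electronic energy between the separate, relaxed molecules of the two sides at ωB97X-D/def2-TZVP//B3LYP-D3(BJ)/def2-SVP in the gas phase that comes to -51.6 kcal/mol.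

How far does each barrier stand from the one at the geometry's own level? The levels come in the same order. For the original functional in the other basis set, going from B3LYP-D3(BJ)/def2-SVP to B3LYP-D3(BJ)/6-31G(d)//B3LYP-D3(BJ)/def2-SVP, in electronic energy in the gas phase, lowers the barrier, counted from the reactant at its lowest located minimum, by 4.6 kcal/mol. For the second functional, going from B3LYP-D3(BJ)/def2-SVP to PBE0-D3(BJ)/def2-TZVP//B3LYP-D3(BJ)/def2-SVP, in electronic energy in the gas phase, moves the barrier, counted from the reactant at its lowest located minimum, by 0.5 kcal/mol, which counts as about the same. For the third functional in the basis set of the geometry, going from B3LYP-D3(BJ)/def2-SVP to ωB97X-D/def2-SVP//B3LYP-D3(BJ)/def2-SVP, in electronic energy in the gas phase, raises the barrier, counted from the reactant at its lowest located minimum, by 2.7 kcal/mol. For that third functional in the basis set of the second, going from B3LYP-D3(BJ)/def2-SVP to ωB97X-D/def2-TZVP//B3LYP-D3(BJ)/def2-SVP, in electronic energy in the gas phase, lowers the barrier, counted from the reactant at its lowest located minimum, by 2.8 kcal/mol.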